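`c1ccc(-c2cnnn2-c2cc[c:4]([I:1])cc2)nc1.[Cu:3]<-1([N:2]2CCCC2=O)<-[n]2c(cc(C(C)(C)C)cc2)-c2cc(C(C)(C)C)cc[n]21`

The organic partner is an aryl iodide: I1 is bound to C4 of a benzene ring, the ring carbon para to C4 carries a nitrogen of a triazole, and the triazole carbon next to that nitrogen bears a pyridine ring, attached through the carbon beside the pyridine nitrogen. The step takes this molecule and a copper complex to the product drawn here: `c1ccc(-c2cnnn2-c2cc[c:4]([I:1])cc2)nc1.[Cu:3]<-1([N:2]2CCCC2=O)<-[n]2c(cc(C(C)(C)C)cc2)-c2cc(C(C)(C)C)cc[n]21>>[Cu:3]<-1([I:1])(<-[n]2c(-c3cc(C(C)(C)C)cc[n]13)cc(C(C)(C)C)cc2)([N:2]1C(=O)CCC1)[c:4]1ccc(-n2nncc2-c2ncccc2)cc1`. As drawn, the step is an oxidative addition of an aryl halide to a neutral copper complex. The drawing names the partners and the atoms involved. The origin of energies and structures is a neural network potential, OrbMol v2. Cu3 is the metal centre throughout, and N2, which sits in a lactam ring beside a carbonyl carbon, remains attached to it from start to end. The ligands of Cu3 at the start include di-tert-butylbipyridine and a deprotonated pyrrolidinone. By the drawing, Cu3-C4 and Cu3-I1 form while C4-I1 breaks. What sits on the metal at the end is then I1, C4, N2 and the ring nitrogens of the bipyridine.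

The drawing leaves several matters open. Do the drawn molecules begin apart or as a single unit? At the start the two molecules form a single complex. Has the aryl iodide already reached Cu3 in that arrangement? The aryl halide is not yet bound to Cu3 at the start, and its approach is part of the climb. Which spin state applies along the path? The complex was taken as a singlet throughout.

The shape at each point comes next. How far do C4 and I1 part? At the top of the barrier C4-I1 is 2.40 Å; it is 2.09 Å in the starting form and 3.03 Å in the final form. How does the aryl carbon settle onto the metal? Cu3-C4 runs from 2.06 Å at the top of the barrier to 1.90 Å in the final form. What of the iodine on Cu3? Cu3-I1 is 2.53 Å at the top of the barrier and 2.49 Å in the final form. The angles around the metal and its bond to the lactam nitrogen complete the picture. The angle C4-Cu3-I1 is 62° at the top of the barrier and 86° in the final form. At the top of the barrier the angle N2-Cu3-C4 is 97°, in the final form 85°. At the top of the barrier Cu3-N2 is 1.98 Å, in the final form 1.90 Å.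

The energies remain. OrbMol v2 aims to copy ωB97M-V/def2-TZVPD, and a small network taught at this level on like steps corrected its electronic energies. What does that scale include? Zero-point energy is left out of the electronic energies. Gas-phase electronic energy is meant, measured from the starting minimum. The climb from there crosses a barrier of 21.5 kcal/mol. The barrier starts from a single arrangement and conformer of the partners, and a lower one is not ruled out. The step ends 15.8 kcal/mol above its start, and the final form sits behind a return barrier of 5.7 kcal/mol. Only this step of the cycle was calculated. At the end of this step one nitrogen of the chelating ligand is held only loosely by copper.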